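The forecaster thought at once of a methyl walk. I follow that thought from the drawings. The reactant is `Cn1cn[c:3]([CH3:1])[cH:4]1`. The product is `CN1C=[N+]=[C-:3][C@H:4]1[CH3:1]`. The methyl carbon C1 sits on ring carbon C3. The neighbour in the ring is C4, which carries a hydrogen. C3-C1 breaks. C1-C4 forms. No second molecule takes part. The three reacting atoms make a three-membered ring at the saddle point.

Now the forecaster's case for the barrier. The forecaster reasoned that a tetrahedral C4 would leave the ring's conjugation. It thought that the product, with a formally anionic C3 beside a positive nitrogen, should lie high above the reactant. The forecaster argued that a migrating methyl would have no lone pair and no pi system to steady the bridged arrangement. It expected only slight help from the nitrogen that bears the other methyl group. It therefore expected a very high barrier.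

Then the position of the saddle point. The forecaster reasoned that a climb of this kind should give a transition state close to the product. It expected the new bond to C4 to be shorter than the breaking bond to C3. It guessed a late transition state.

I commit to that as the expectation and move on to the geometry. The calculation starts with C3-C1 at 1.49 Å at the reactant end of the path. At the saddle point it gives lengths of 1.82 Å for C1-C4 and 1.91 Å for C3-C1 at the transition state. The new bond ends as C1-C4 at 1.53 Å at the product end of the path.

How far have the two bonds changed? A convention is needed here: by bond order is meant the Wiberg bond order in the IAO basis, by charge the IAO charge, at B3LYP-D3(BJ)/def2-SVP. The calculation gives a bond order of 0.58 for C1-C4 at the transition state and a bond order of 0.45 for C3-C1. In terms of progress, on average the two forming and breaking bonds stand at 57% of their change in bond order. As for the shape of the path, the path has a single stage.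

I check the charges next. The calculation puts C3 with a charge of 0.08 e at the reactant end of the path and then C3 with a charge of -0.19 e at the transition state.

Now the energies, and the convention comes with them: barriers are counted from the minimum at the reactant end of the path; unless something else is named they are given in electronic energy, in the gas phase, at ωB97M-V/def2-TZVP//B3LYP-D3(BJ)/def2-SVP. For the whole step the calculation gives a reaction energy of 68.8 kcal/mol in electronic energy between the minima at the two ends of the path at ωB97M-V/def2-TZVP//B3LYP-D3(BJ)/def2-SVP in the gas phase. For the climb it gives a barrier of 92.5 kcal/mol in electronic energy above the minimum at the reactant end of the path at ωB97M-V/def2-TZVP//B3LYP-D3(BJ)/def2-SVP in the gas phase.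

I go through the guesses one by one. On the forming bond, the blind forecast of 1.80 Å for C1-C4 at the transition state came out 0.02 Å too short, which counts as a hit. On the breaking bond, the forecast of 1.95 Å for C3-C1 came out 0.04 Å too long, which counts as a hit. On where the saddle point lies, the blind forecast that the transition state would be late does not hold: the transition state is central. On the height of the climb, the blind forecast of 72.0 kcal/mol for the barrier in electronic energy above the minimum at the reactant end of the path at ωB97M-V/def2-TZVP//B3LYP-D3(BJ)/def2-SVP in the gas phase came out 20.5 kcal/mol too low.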